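Question: for the rearrangement `CO[C@@H:5]([CH:7]=[CH2:4])[O:1][C:6]#[N:9]>>CO/[CH:5]=[CH:7]\[CH2:4][N:9]=[C:6]=[O:1]`, how high is the barrier at each of the levels applied to the same saddle point, and by how much does each number differ from that of the geometry's own level?

Answer. Start with the reactant `CO[C@@H:5]([CH:7]=[CH2:4])[O:1][C:6]#[N:9]`. C5 carries four different neighbours: a hydrogen, a methoxy group, the vinyl group made of C7 and C4, and the oxygen O1. O1 in turn holds the cyano carbon C6, which is triply bonded to the terminal nitrogen N9. Counting along the chain from N9 through C6, O1, C5 and C7 to C4 gives six atoms, with N9 at one end and the methylene carbon C4 at the other.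

The product `CO/[CH:5]=[CH:7]\[CH2:4][N:9]=[C:6]=[O:1]` tells which bonds must change. N9-C4 forms and O1-C5 breaks. The remaining bonds of the chain shift their order as drawn: C5-C7 rises to a double bond, C7-C4 drops to a single bond, C6-O1 rises to a double bond, and N9-C6 drops to a double bond. The methoxy group stays on C5 and ends up on the new double bond, while the nitrogen end becomes an isocyanate group on C4. At the saddle point the reacting atoms form a ring of six atoms. The saddle point and the minima on both sides were optimised at B3LYP-D3(BJ)/def2-SVP in the gas phase; every other level is a single point on those structures.

Two things are open. How high is the barrier at each level? What does each level give for the energy of the reaction?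

For the convention, energies are given in electronic energy at B3LYP-D3(BJ)/def2-SVP in the gas phase, unless something else is named, and a barrier is counted from the reactant at its lowest located minimum. On the first question, the barrier in electronic energy above the reactant at its lowest located minimum in the gas phase, always with the saddle point and the minima on both sides as optimised at B3LYP-D3(BJ)/def2-SVP, comes to 8.9 kcal/mol at B3LYP-D3(BJ)/def2-SVP, 8.3 kcal/mol at B3LYP-D3(BJ)/6-31G(d), 17.7 kcal/mol at M06-2X/6-31G(d), 15.9 kcal/mol at M06-2X/def2-TZVP and 12.1 kcal/mol at ωB97X-D/6-311+G(d,p).

Now the reaction energies, in the same order of levels. The geometry's own level yields a reaction energy of -28.3 kcal/mol in electronic energy between the separate, relaxed molecules of the two sides at B3LYP-D3(BJ)/def2-SVP in the gas phase. With the other basis set, the result is a reaction energy of -25.2 kcal/mol in electronic energy between the separate, relaxed molecules of the two sides at B3LYP-D3(BJ)/6-31G(d)//B3LYP-D3(BJ)/def2-SVP in the gas phase. Next come a reaction energy of -21.3 kcal/mol in electronic energy between the separate, relaxed molecules of the two sides at M06-2X/6-31G(d)//B3LYP-D3(BJ)/def2-SVP in the gas phase and a reaction energy of -22.2 kcal/mol in electronic energy between the separate, relaxed molecules of the two sides at M06-2X/def2-TZVP//B3LYP-D3(BJ)/def2-SVP in the gas phase. The last level of the series has a reaction energy of -26.4 kcal/mol in electronic energy between the separate, relaxed molecules of the two sides at ωB97X-D/6-311+G(d,p)//B3LYP-D3(BJ)/def2-SVP in the gas phase.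

What remains is the shift of the barrier against the geometry's own level, again level by level. To begin, going from B3LYP-D3(BJ)/def2-SVP to B3LYP-D3(BJ)/6-31G(d)//B3LYP-D3(BJ)/def2-SVP, in electronic energy in the gas phase, moves the barrier, counted from the reactant at its lowest located minimum, by 0.6 kcal/mol, which counts as about the same. Next, going from B3LYP-D3(BJ)/def2-SVP to M06-2X/6-31G(d)//B3LYP-D3(BJ)/def2-SVP, in electronic energy in the gas phase, raises the barrier, counted from the reactant at its lowest located minimum, by 8.8 kcal/mol. Then, going from B3LYP-D3(BJ)/def2-SVP to M06-2X/def2-TZVP//B3LYP-D3(BJ)/def2-SVP, in electronic energy in the gas phase, raises the barrier, counted from the reactant at its lowest located minimum, by 6.9 kcal/mol. Finally, going from B3LYP-D3(BJ)/def2-SVP to ωB97X-D/6-311+G(d,p)//B3LYP-D3(BJ)/def2-SVP, in electronic energy in the gas phase, raises the barrier, counted from the reactant at its lowest located minimum, by 3.2 kcal/mol.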